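`COC(=O)C[N+:5](=[CH2:6])[O-:1].COC[N:2]=[CH2:4]`

Notes to self on one step, worked from the drawing.

Start with what sits where. In the left-hand molecule N5 carries a formal plus charge and holds three things: O1, which carries the formal minus charge; the methylene carbon C6, joined to it by a double bond; and a chain of one methylene leading to the methyl ester group. The partner is an imine: N2 bears the methoxymethyl group and is double-bonded to C4, a methylene end. C6 and C4 carry only their two hydrogens besides. Four atoms take the new connections: C6 and O1 from the one side, N2 and C4 from the other.

The reaction as drawn: `COC(=O)C[N+:5](=[CH2:6])[O-:1].COC[N:2]=[CH2:4]>>COC[N:2]1[CH2:6][N:5](CC(=O)OC)[O:1][CH2:4]1`. The step drawn here, read from left to right, is a 1,3-dipolar cycloaddition of a nitrone to an imine.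

Now the drawing, bond by bond. C6 ends up on N2 and O1 ends up on C4, so two bonds form, C6-N2 and O1-C4. C6-N5 drops to a single bond, and N2-C4 drops to a single bond. The ester chain stays on N5 and the methoxymethyl group stays on N2. The product as drawn has a five-membered ring with two nitrogens, one oxygen and two carbons, and no formal charge remains anywhere. Going round it: N2, C6, N5, O1, C4, and back to N2.

Conventions for these notes. Unless the sentence names something else, read every energy as electronic energy at B3LYP-D3(BJ)/def2-SVP in the gas phase and every barrier as measured from the complex of the two partners. Also, by bond order is meant the Wiberg bond order in the IAO basis.

The atoms to look at are C6 and N2 on one side, O1 and C4 on the other: 4% of the way along the stretch of the path in which the bonds change, the electronic energy at B3LYP-D3(BJ)/def2-SVP in the gas phase lies 4.3 kcal/mol above the complex of the two partners; C6-N2 measures 2.67 Å (bond order 0.05), O1-C4 measures 2.39 Å (0.10).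

Where does the transition state lie? The transition state comes at 55% of the stretch of the path in which the bonds change.

How high is that transition state? The calculation gives a barrier of 16.0 kcal/mol at B3LYP-D3(BJ)/def2-SVP in the gas phase, in electronic energy, above the complex of the two partners. Beside it stands a barrier of 16.8 kcal/mol at ωB97M-V/def2-TZVP//B3LYP-D3(BJ)/def2-SVP in the gas phase, in electronic energy, above the complex of the two partners.

How far have the two forming bonds come at that point? At the transition state the two forming bonds stand, on average, at 45% of their change in bond order; under 40% counts as early and over 60% as late, so it is central; the per cent of the stretch measures something else, the place on the way. The reacting atoms there form a ring of five atoms, and the transition state is exo. Along the path the bonds change in one stage.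

Now the same four atoms again, C6, N2, O1 and C4: 74% of the way along the stretch of the path in which the bonds change, the electronic energy at B3LYP-D3(BJ)/def2-SVP in the gas phase lies 9.6 kcal/mol above the complex of the two partners; C6-N2 measures 1.87 Å (bond order 0.66), O1-C4 measures 1.72 Å (0.72).

The path goes on beyond the point at 74% of that stretch: the energy there is still 27.9 kcal/mol above the minimum at the product end of the path. For the step as a whole the calculation has a reaction energy of -18.3 kcal/mol at B3LYP-D3(BJ)/def2-SVP in the gas phase, in electronic energy, between the minima at the two ends of the path.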